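Question: which bonds change in `FC(F)(F)[C:4]#[N+:1][O-:5].N#CC/[N:3]=[CH:7]/c1ccccc1>>N#CC[N:3]1[C:4](C(F)(F)F)=[N:1][O:5][C@@H:7]1c1ccccc1`, and how does the computed barrier of this step stand within its class?

In the left-hand molecule, C4 carries a trifluoromethyl group and is joined by a triple bond to N1; N1 bears a formal positive charge and is bound to O5, which bears a formal negative charge. In the second molecule, N3 carries a cyanomethyl group, its cyano group separated from N3 by one methylene carbon, and is joined by a double bond to C7; C7 bears one hydrogen and a phenyl group.

As drawn, from left to right, this step is a 1,3-dipolar cycloaddition of a nitrile oxide to an imine.

Two bonds form. C4-N3 joins the carbon bearing the trifluoromethyl group to the imine nitrogen, and O5-C7 joins the oxygen to the imine carbon. N3-C7 drops to a single bond. C4-N1, drawn triple in the nitrile oxide, is drawn double in the product, and N1 and O5 carry no formal charge there. The product holds a ring of five atoms as drawn: N3, C4, N1, O5 and C7. In that ring, N3 has three carbon neighbours: C4, C7 and the methylene carbon. C7 now has four different neighbours, namely hydrogen, the phenyl group, O5 and N3, and the drawing gives it a defined configuration.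

The zero of every barrier is the separated molecules; the structures are the gas-phase ones throughout, and a solvent model is laid on them in single-point calculations; every barrier here is an electronic energy at B3LYP-D3(BJ)/def2-SVP. This step's barrier stands at 4.3 kcal/mol in the gas phase and at 4.6 kcal/mol in a conductor-like polarizable continuum model of toluene; the shift with the change of medium is +0.3 kcal/mol. Taking the 73 counted steps of the class together, the median of the shifts is +1.1 kcal/mol, and +0.4 kcal/mol to +1.7 kcal/mol is the span of eight in ten; this step belongs to those counted and lies below that span. With a further step of the class in view, its barrier in the gas phase plus 1.1 kcal/mol stands for the one in the conductor-like model of toluene; the margin that goes with the estimate is 0.7 kcal/mol, the farthest that the span runs from its median; the margin speaks of the shift alone and leaves open whether the continuum model is right; the margin of this class is larger than half of its median shift (0.7 kcal/mol against 1.1 kcal/mol): in eight of ten counted steps the barrier shifts the same way, by +0.4 kcal/mol at one end and +1.7 kcal/mol at the other. On the present step 4.3 kcal/mol plus 1.1 kcal/mol comes out at 5.4 kcal/mol, and the calculation in the conductor-like model of toluene has 4.6 kcal/mol; the two lie 0.8 kcal/mol apart, outside the margin; had nothing been added, only 0.3 kcal/mol would lie between the two: this step is served better without the rule.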